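Which bonds have to be made and broken in `C/C(c1ccncc1)=[C:3]1\[CH2:6][C:5](=O)[O:2]1>>CC(c1ccncc1)=[C:3]=[CH2:6].O=[C:5]=[O:2]`? C6-C5 breaks, and O2-C3 breaks. No pair of atoms is joined on the right that stands apart on the left. C6-C3 rises to a double bond, and C5-O2 rises to a double bond.

As drawn, from left to right, this step is a loss of carbon dioxide from a 4-alkylidene beta-lactone to an allene.

What is the molecule on the left? The lactone `C/C(=[C:3]1\[CH2:6][C:5](=O)[O:2]1)c1ccncc1` holds a four-membered ring of three carbons and one oxygen. In that ring, O2 is bonded to C3 and to C5, and C6 is a methylene carbon lying between C3 and C5. C5 also carries a carbonyl oxygen outside the ring. C3 bears no hydrogen; outside the ring, it is double-bonded to a carbon that carries a methyl group and a pyridine ring, attached at the position opposite the ring nitrogen.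

What stands on the right? There are two separate molecules, the allene `[CH2:6]=[C:3]=C(C)c1ccncc1` and carbon dioxide `O=[C:5]=[O:2]`. In the allene, C3 stands between C6, a methylene end, and the carbon with the methyl group and the pyridine ring. In carbon dioxide, C5 bears O2 and the oxygen that was the carbonyl oxygen of the lactone.

The geometries come from B3LYP-D3(BJ)/def2-SVP and stay the same at both levels; all energies are electronic energies in the gas phase; each reaction energy is taken between the separate, relaxed molecules of the two sides. This step's reaction energy is -2.8 kcal/mol at B3LYP/def2-SVP and 0.5 kcal/mol at B3LYP-D3(BJ)/def2-SVP; the shift is +3.3 kcal/mol; the reaction energy's sign turns between the two levels. Within the class, over 60 counted steps, the median shift is +3.3 kcal/mol and eight of ten fall between +2.9 kcal/mol and +4.5 kcal/mol; among those counted, this step lies inside that span. For a further step in this class, add 3.3 kcal/mol to its reaction energy at B3LYP/def2-SVP to estimate the one at B3LYP-D3(BJ)/def2-SVP, give or take 1.2 kcal/mol, as far as that span reaches from the median; it is the shift's spread that the margin measures: how near either level comes to the true value is another matter. Worked on this step, -2.8 kcal/mol plus 3.3 kcal/mol makes 0.5 kcal/mol: the value at B3LYP-D3(BJ)/def2-SVP, to the tenth.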